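`[CH:8]#[N+:2][NH-:4].N#C[C:9]1=[CH:1]C(=O)C=CC1=O`

The ring in which the bonds change has five atoms, C8, N2, N4, C1 and C9, and the reaction as drawn is `[CH:8]#[N+:2][NH-:4].N#C[C:9]1=[CH:1]C(=O)C=CC1=O>>N#C[C@:9]12C(=O)C=CC(=O)[C@H:1]1[NH:4][N:2]=[CH:8]2`. As drawn, from left to right, this step is a 1,3-dipolar cycloaddition of a nitrile imine to an alkene.

Two molecules stand on the left. The three-atom partner is the bare parent: C8 carries one hydrogen and is drawn triple-bonded to N2, which holds the formal plus charge, while N4 carries one hydrogen and the formal minus charge. The second molecule is a benzoquinone with one cyano group. Its reacting double bond is C9-C1: C9 bears the cyano group, C1 bears a hydrogen, and each of these two atoms is joined to a ketone carbon. One molecule with two fused rings stands on the right. Two bonds form, C8-C9 and N4-C1, and no bond breaks as drawn. C9-C1 drops to a single bond, and C8-N2 is drawn as a double bond on the product side. The formal charges on N2 and N4 are gone. The new five-membered ring shares C9-C1 with the six-membered ring. The cyano group on C9 and the hydrogen on C1 stand at the two ring-fusion atoms, and both of these carbons are stereocentres, drawn with defined configuration.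

The two reaction energies told here are taken between the separate, relaxed molecules of the two sides, as the product side's energy less the reactant side's; the level is B3LYP-D3(BJ)/def2-SVP in the gas phase, for geometries and harmonic frequencies too; throughout this class two molecules become one. This step's reaction energy: -53.4 kcal/mol in electronic energy, -48.1 kcal/mol with zero-point energy; the correction is +5.3 kcal/mol. The correction is a change in zero-point energy, the energy that every vibration keeps even at absolute zero: one molecule made from two has more vibrations than the two had together. Taking every class together, over 22,029 computed steps in which two molecules become one, none larger than 28 non-hydrogen atoms, the corrections centre on a median of +4.5 kcal/mol, with four in five between +3.4 kcal/mol and +5.6 kcal/mol; without a class to go by, the estimate is the electronic reaction energy plus 4.5 kcal/mol, give or take 1.1 kcal/mol. That margin comes from the classes counted, most of them cycloadditions, and holds less often outside them. In this class by itself 324 steps are counted: a median correction of +5.7 kcal/mol, with four in five from +4.5 kcal/mol to +6.3 kcal/mol; the step told here stands inside that range. To estimate the reaction energy with zero-point energy of a further step of this class, add 5.7 kcal/mol to its electronic reaction energy and allow 1.2 kcal/mol (how far that range reaches from its median); such a margin covers the correction alone and says nothing of how accurate either reaction energy is. For this step the count of molecules alone leads to -48.9 kcal/mol, the calculation to -48.1 kcal/mol: a gap of 0.8 kcal/mol, inside the count's margin of 1.1 kcal/mol. With the class's median instead, -53.4 kcal/mol plus 5.7 kcal/mol makes -47.7 kcal/mol, 0.4 kcal/mol away from the computed -48.1 kcal/mol, inside the class's margin of 1.2 kcal/mol; of the two the class's rule lands nearer.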